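`N#C[C:3]1=[C:6](c2ccc(Br)cc2)[C@@H:9]2O[C@H:2]1[CH:4]=[CH:5]2`

The bonds to account for are C9-C6 and C2-C3, in the step `N#C[C:3]1=[C:6](c2ccc(Br)cc2)[C@@H:9]2O[C@H:2]1[CH:4]=[CH:5]2>>N#C[C:3]#[C:6]c1ccc(Br)cc1.o1[cH:9][cH:5][cH:4][cH:2]1`. Both break, and no bond forms between atoms that were apart. What does the left side hold? C9 and C2 are each bonded to the bridging oxygen, C3 carries the cyano group, C6 carries the bromophenyl group, and a six-membered carbon ring runs through C2, C3, C6, C9, C5 and C4. What has to happen to the bonds that stay? C3-C6 is drawn double on the left and triple on the right. C5-C4 drops to a single bond in the furan, and C9-C5 and C4-C2 each rise to a double bond. The step drawn here, read from left to right, is a retro-Diels-Alder loss of an alkyne from a 7-oxanorbornadiene to a furan.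

A sceptic now has three things to ask. How high is the saddle point of this step? How far does that number differ from one level of theory to another? And what separates the two sides once the molecules stand apart? The saddle point and the minima on both sides were optimised at B3LYP-D3(BJ)/def2-SVP in the gas phase, and every other level here is a single point on those geometries. The level is B3LYP-D3(BJ)/def2-SVP in the gas phase and the energies are given in electronic energy, unless something else is named; a barrier is counted from the reactant at its lowest located minimum.

The structures stay as they are from here on, and the level alone changes. What does B3LYP/6-31G(d) do to the barrier? In electronic energy in the gas phase, the change from B3LYP-D3(BJ)/def2-SVP to B3LYP/6-31G(d)//B3LYP-D3(BJ)/def2-SVP moves the barrier, counted from the reactant at its lowest located minimum, by 0.3 kcal/mol, which counts as about the same. And B3LYP-D3(BJ)/def2-TZVP, on those same structures? In electronic energy in the gas phase, the change from B3LYP-D3(BJ)/def2-SVP to B3LYP-D3(BJ)/def2-TZVP//B3LYP-D3(BJ)/def2-SVP lowers the barrier, counted from the reactant at its lowest located minimum, by 1.3 kcal/mol. What does the next change bring? In electronic energy in the gas phase, the change from B3LYP-D3(BJ)/def2-SVP to PBE0-D3(BJ)/def2-SVP//B3LYP-D3(BJ)/def2-SVP raises the barrier, counted from the reactant at its lowest located minimum, by 5.6 kcal/mol. And the last change? In electronic energy in the gas phase, the change from B3LYP-D3(BJ)/def2-SVP to ωB97M-V/def2-TZVP//B3LYP-D3(BJ)/def2-SVP raises the barrier, counted from the reactant at its lowest located minimum, by 6.8 kcal/mol.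

A shift means little to a reader who lacks its starting value, and a careful reader wants each barrier written out, level by level, in the same order. With the saddle point and the minima on both sides kept as optimised at B3LYP-D3(BJ)/def2-SVP, the barrier in electronic energy above the reactant at its lowest located minimum in the gas phase comes to 33.0 kcal/mol at B3LYP-D3(BJ)/def2-SVP, 33.3 kcal/mol at B3LYP/6-31G(d), 31.7 kcal/mol at B3LYP-D3(BJ)/def2-TZVP, 38.6 kcal/mol at PBE0-D3(BJ)/def2-SVP and 39.8 kcal/mol at ωB97M-V/def2-TZVP.

Now the two sides as separate molecules: what lies between the reactant and the alkyne and furan, each relaxed on its own? The geometry's own level brings a reaction energy of 13.7 kcal/mol in electronic energy between the separate, relaxed molecules of the two sides at B3LYP-D3(BJ)/def2-SVP in the gas phase. The single points take the same order as before, and the step carries a reaction energy of 7.2 kcal/mol in electronic energy between the separate, relaxed molecules of the two sides at B3LYP/6-31G(d)//B3LYP-D3(BJ)/def2-SVP in the gas phase. Then comes a reaction energy of 9.9 kcal/mol in electronic energy between the separate, relaxed molecules of the two sides at B3LYP-D3(BJ)/def2-TZVP//B3LYP-D3(BJ)/def2-SVP in the gas phase. The next entry is a reaction energy of 22.8 kcal/mol in electronic energy between the separate, relaxed molecules of the two sides at PBE0-D3(BJ)/def2-SVP//B3LYP-D3(BJ)/def2-SVP in the gas phase. The series closes with a reaction energy of 17.8 kcal/mol in electronic energy between the separate, relaxed molecules of the two sides at ωB97M-V/def2-TZVP//B3LYP-D3(BJ)/def2-SVP in the gas phase.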